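I look at the drawing before anything else: `C[C:5]#[N+:6][C-:2](c1ccc(C#N)cc1)/[CH:7]=[C:3](/C)[CH3:9]>>C/[CH:5]=[N:6]/[C:2](c1ccc(C#N)cc1)=[CH:7]\[C:3](C)=[CH2:9]`. On the left, C5 carries a methyl group and a triple bond to N6. N6 has the formal positive charge. C2 has the formal negative charge, and it bears a phenyl ring with a cyano group on it. C2 also bears C7, a carbon with one hydrogen, and C7 is double-bonded to C3. C3 carries a plain methyl group and C9, a second methyl carbon. H9 sits on C9.

Now I compare the two sides. On the right, the former H9 sits on C5. So C5-H9 forms and C9-H9 breaks. C9-C3 rises to a double bond. C7-C2 rises to a double bond. C3-C7 drops to a single bond, and C5-N6 drops from a triple to a double bond. As drawn, from left to right, this step is a [1,6] shift of hydrogen from a methyl group, cis to the dipole on the far carbon of the vinyl group, to the nitrile carbon of a C-vinyl nitrile ylide, giving a 2-azatriene.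

I have the saddle point and the minima on both sides as optimised at B3LYP-D3(BJ)/def2-SVP. Every other level here is a single point on those geometries. How high is the saddle point? How far does that number differ from level to level? I fix my terms now: unless something else is named, barriers are counted from the reactant at its lowest located minimum and given in electronic energy, in the gas phase, at B3LYP-D3(BJ)/def2-SVP.

I take the shifts in turn, ordered by the names of the levels. I begin with the name that is the geometry's own level minus its suffix. In electronic energy in the gas phase, the change from B3LYP-D3(BJ)/def2-SVP to B3LYP/def2-SVP//B3LYP-D3(BJ)/def2-SVP moves the barrier, counted from the reactant at its lowest located minimum, by 0.5 kcal/mol: the two values count as about the same. Next I change the name of the functional and keep the basis set. In electronic energy in the gas phase, the change from B3LYP-D3(BJ)/def2-SVP to PBE0-D3(BJ)/def2-SVP//B3LYP-D3(BJ)/def2-SVP lowers the barrier, counted from the reactant at its lowest located minimum, by 1.7 kcal/mol. Then I change the functional's name and the basis set in one move. In electronic energy in the gas phase, the change from B3LYP-D3(BJ)/def2-SVP to ωB97M-V/def2-TZVP//B3LYP-D3(BJ)/def2-SVP raises the barrier, counted from the reactant at its lowest located minimum, by 3.0 kcal/mol.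

That settles the shifts. Now I want the barriers themselves, beginning from the geometry's own level and keeping the same order. The barrier in electronic energy above the reactant at its lowest located minimum in the gas phase, always with the saddle point and the minima on both sides as optimised at B3LYP-D3(BJ)/def2-SVP, comes to 11.3 kcal/mol at B3LYP-D3(BJ)/def2-SVP, 11.8 kcal/mol at B3LYP/def2-SVP, 9.6 kcal/mol at PBE0-D3(BJ)/def2-SVP and 14.3 kcal/mol at ωB97M-V/def2-TZVP.

One question is left: what is the energy of the whole step, from the left side of the drawing to the right? I keep the same order of levels. I begin with a reaction energy of -17.3 kcal/mol between the reactant and the product, each at its lowest located minimum, in electronic energy at B3LYP-D3(BJ)/def2-SVP in the gas phase. Next I write down a reaction energy of -16.8 kcal/mol between the reactant and the product, each at its lowest located minimum, in electronic energy at B3LYP/def2-SVP//B3LYP-D3(BJ)/def2-SVP in the gas phase. The third entry is a reaction energy of -17.0 kcal/mol between the reactant and the product, each at its lowest located minimum, in electronic energy at PBE0-D3(BJ)/def2-SVP//B3LYP-D3(BJ)/def2-SVP in the gas phase. I close with a reaction energy of -22.4 kcal/mol between the reactant and the product, each at its lowest located minimum, in electronic energy at ωB97M-V/def2-TZVP//B3LYP-D3(BJ)/def2-SVP in the gas phase.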